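`c1ccc([C:6]#[N+:3][S-:8])cc1.c1cc(C[C:9]#[CH:4])co1>>c1ccc(-[c:6]2[n:3][s:8][c:9](Cc3ccoc3)[cH:4]2)cc1`

`c1ccc([C:6]#[N+:3][S-:8])cc1.CC(=O)OCC[C:9]#[CH:4]>>CC(=O)OCC[c:9]1[s:8][n:3][c:6](-c2ccccc2)[cH:4]1`

The two reactions drawn here belong to one class: read from left to right, each is a 1,3-dipolar cycloaddition of a nitrile sulfide to an alkyne.

Common to both reactions is the nitrile sulfide, a chain of C6, N3 and S8 with a phenyl ring on C6, a formal positive charge on N3 and a formal negative charge on S8. Also common is the reacting end of the alkyne: a terminal triple bond, C4-C9, in which C4 carries hydrogen and C9 carries a methylene carbon. In both reactions two bonds form, C6-C4 and S8-C9, and none is drawn as breaking. C6-N3, drawn triple in the nitrile sulfide, and C4-C9, drawn triple in the alkyne, both remain as bonds of the new five-membered ring, whose atoms run round as S8, N3, C6, C4 and C9.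

The one group that is changed stands on the methylene carbon. In the 3-furyl member that carbon bears a 3-furyl group, a five-membered ring of four carbons and one oxygen. In the acetoxymethyl member it bears an acetoxymethyl group, a second methylene carbon joined through oxygen to an acetyl group. The methylene carbon is the atom next to C9, and the changed group lies one bond beyond it, further off from the reacting atoms. Each product is an isothiazole with the phenyl ring on C6, a hydrogen on C4 and the substituted methylene carbon on C9.

No structure is optimised anew for the other kind of energy: geometries and harmonic frequencies are those of B3LYP-D3(BJ)/def2-SVP; two barriers that lie 1.0 kcal/mol or less apart count as too close to call; the zero of both barriers is the separated molecules; every barrier below is computed at B3LYP-D3(BJ)/def2-SVP in the gas phase; 298.15 K and 1 atm, ideal gas, are the conditions of the free energies; at the saddle point the two molecules move as one: of two molecules' translation and rotation only one molecule's is left, and the free energy counts that loss where the electronic energy does not.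

For the 3-furyl member the barrier in electronic energy is 6.7 kcal/mol, for the acetoxymethyl member it is 5.4 kcal/mol: the acetoxymethyl member has the lower barrier, by 1.3 kcal/mol.

The barriers in free energy are 19.3 kcal/mol for the 3-furyl member and 19.2 kcal/mol for the acetoxymethyl member; with 0.1 kcal/mol between the two, the barriers are too close to call.

From electronic energy to free energy the 3-furyl member's barrier moves by +12.6 kcal/mol and the acetoxymethyl member's by +13.8 kcal/mol; taken as the acetoxymethyl member's barrier less the 3-furyl member's, the gap is -1.3 kcal/mol in electronic energy and -0.1 kcal/mol in free energy, a move of 1.2 kcal/mol.

Among 343 counted pairs that 273 reactions of the class form, barriers move by 11.8 kcal/mol in the median, gaps by 0.4 kcal/mol, each taken without its sign; in eight of ten pairs the gap moves by 1.0 kcal/mol at most; of the 116 pairs whose gap is called in electronic energy, the order in free energy is the same in 84, the reverse in none and too close to call in 32; this pair is among those counted.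

If a further pair of this class is in question, the gap in electronic energy stands for the gap in free energy, give or take 1.0 kcal/mol in eight cases of ten; a barrier by itself moves by 11.8 kcal/mol in the median, at least twice as far as a gap (0.4 kcal/mol); how true the harmonic treatment is lies outside these numbers.

Here the gap moves by 1.2 kcal/mol, which is beyond the allowance of 1.0 kcal/mol; the pair's order, called in electronic energy, comes too close to call in free energy.

How often such an estimate holds was counted on some computed cases of the class; for further cases it may hold less often.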